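The case can be read straight from the drawing. The reaction as drawn is `CC[CH:8]=[N+:5]=[N-:7].C[C:3]#[C:6]c1ccoc1>>CC[C@@H:8]1[N:5]=[N:7][C:6](c2ccoc2)=[C:3]1C`. On the diazo side, C8 carries an ethyl group and a hydrogen and is joined to N5, which is joined in turn to the terminal N7. On the alkyne side, C3 carries a methyl group and C6 carries a furan ring. The step drawn here, read from left to right, is a 1,3-dipolar cycloaddition of a diazo compound to an alkyne.

Two bonds form, C8-C3 and N7-C6, and the product has a ring of five atoms: C8, N5, N7, C6 and C3. C8-N5 drops to a single bond, while C3-C6, triple in the alkyne, stands as a double bond in that ring. At the saddle point the reacting atoms form a ring of five atoms. The saddle point and the minima on both sides were optimised at B3LYP-D3(BJ)/def2-SVP, and every other level discussed here is a single point on those structures. How high is the barrier at each level? How far does the number differ from one level to another for this one saddle point? And what reaction energy does each level give?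

Unless something else is named, barriers are counted from the complex of the two partners and given in electronic energy, in the gas phase, at B3LYP-D3(BJ)/def2-SVP. The starting figure is a barrier of 19.1 kcal/mol above the complex of the two partners, in electronic energy at B3LYP-D3(BJ)/def2-SVP in the gas phase. A single point on the same structures yields a barrier of 21.3 kcal/mol above the complex of the two partners, in electronic energy at B3LYP/def2-SVP//B3LYP-D3(BJ)/def2-SVP in the gas phase. Another functional enters with a barrier of 21.7 kcal/mol above the complex of the two partners, in electronic energy at ωB97X-D/def2-SVP//B3LYP-D3(BJ)/def2-SVP in the gas phase. The series continues with a barrier of 23.3 kcal/mol above the complex of the two partners, in electronic energy at ωB97X-D/def2-TZVP//B3LYP-D3(BJ)/def2-SVP in the gas phase. It closes with a barrier of 22.6 kcal/mol above the complex of the two partners, in electronic energy at M06-2X/def2-TZVP//B3LYP-D3(BJ)/def2-SVP in the gas phase.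

Now the reaction energies, taken in the same order. The starting figure here is a reaction energy that comes to -49.9 kcal/mol between the minima at the two ends of the path, in electronic energy at B3LYP-D3(BJ)/def2-SVP in the gas phase. The first single point yields a reaction energy that comes to -46.9 kcal/mol between the minima at the two ends of the path, in electronic energy at B3LYP/def2-SVP//B3LYP-D3(BJ)/def2-SVP in the gas phase. Next comes a reaction energy that comes to -56.4 kcal/mol between the minima at the two ends of the path, in electronic energy at ωB97X-D/def2-SVP//B3LYP-D3(BJ)/def2-SVP in the gas phase. The series continues with a reaction energy that comes to -52.4 kcal/mol between the minima at the two ends of the path, in electronic energy at ωB97X-D/def2-TZVP//B3LYP-D3(BJ)/def2-SVP in the gas phase. It closes with a reaction energy that comes to -49.0 kcal/mol between the minima at the two ends of the path, in electronic energy at M06-2X/def2-TZVP//B3LYP-D3(BJ)/def2-SVP in the gas phase.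

What remains is to state each barrier against the level of the geometry. The dispersion term has its own entry: at B3LYP-D3(BJ)/def2-SVP, in electronic energy, the D3(BJ) dispersion term lowers the barrier, counted from the complex of the two partners, by 2.2 kcal/mol. Among the single points, in electronic energy in the gas phase, the change from B3LYP-D3(BJ)/def2-SVP to ωB97X-D/def2-SVP//B3LYP-D3(BJ)/def2-SVP raises the barrier, counted from the complex of the two partners, by 2.6 kcal/mol. For the next in the series, in electronic energy in the gas phase, the change from B3LYP-D3(BJ)/def2-SVP to ωB97X-D/def2-TZVP//B3LYP-D3(BJ)/def2-SVP raises the barrier, counted from the complex of the two partners, by 4.2 kcal/mol. For the remaining single point, in electronic energy in the gas phase, the change from B3LYP-D3(BJ)/def2-SVP to M06-2X/def2-TZVP//B3LYP-D3(BJ)/def2-SVP raises the barrier, counted from the complex of the two partners, by 3.5 kcal/mol.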